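`C[C:1]1=[CH:4][C@H:5]2[C:9](=O)[O:6][C@@H:2]1[CH:3]=[C:7]2c1ccccc1`

Two bonds have to break, C5-C9 and C2-O6, in this reaction: `C[C:1]1=[CH:4][C@H:5]2[C:9](=O)[O:6][C@@H:2]1[CH:3]=[C:7]2c1ccccc1>>O=[C:9]=[O:6].C[c:1]1[cH:2][cH:3][c:7](-c2ccccc2)[cH:5][cH:4]1`. As drawn, from left to right, this step is a retro-Diels-Alder loss of carbon dioxide from the bicyclic adduct of a 2-pyrone and an alkyne.

The reactant is a bicycle with two bridgehead carbons, C2 and C5, each bearing one hydrogen. Three bridges of two atoms join them. One bridge is a cyclic ester unit, with O6 on C2, C9 on C5, and a carbonyl oxygen on C9. Another consists of C1 and C4, joined by a double bond, with C1 on C2 and C4 on C5; C1 carries a methyl group and C4 a hydrogen. The remaining bridge consists of C3 and C7, also joined by a double bond, with C3 on C2 and C7 on C5; C3 carries a hydrogen and C7 a phenyl group. The carbons C1, C2, C3, C7, C5 and C4 make up a six-membered ring, and the ester unit spans it from C2 to C5.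

Breaking C5-C9 and C2-O6 cuts the ester bridge free at both ends. No pair of previously unbonded atoms becomes bonded. O6-C9 rises to a double bond, which gives carbon dioxide from C9, O6 and the carbonyl oxygen. C5-C7, C5-C4, C3-C2 and C2-C1 gain double-bond character, while C7-C3 and C4-C1, drawn double in the reactant, become bonds of a new benzene ring. In that ring, C2 and C5 each bear a hydrogen as their one substituent, and the methyl group on C1 stands opposite the phenyl group on C7.

In this class one molecule passes through the saddle point; level, geometries and harmonic frequencies: B3LYP-D3(BJ)/def2-SVP, gas phase; both barriers count from the reactant at its lowest located minimum. The zero-point energy is the vibrational energy left at absolute zero; the saddle point's share less the starting point's is added to the electronic barrier. -1.6 kcal/mol: that is the correction of this step, whose barrier is 13.8 kcal/mol in electronic energy and 12.2 kcal/mol with zero-point energy. Among 356 steps of this class the correction runs from -1.9 kcal/mol to -1.5 kcal/mol in four cases of five, with -1.7 kcal/mol as its median; the step told here lies inside that range. With only the electronic barrier of a further step in hand: take off 1.7 kcal/mol, keep 0.2 kcal/mol as margin; at least four of five counted steps lay inside. Here: 12.1 kcal/mol with the median correction, 12.2 kcal/mol by the calculation: 0.1 kcal/mol apart, inside the margin.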